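Question: `C/[CH:8]=[CH:5]/[CH2:4][O:3]/[CH:6]=[CH:7]\C(=O)C(F)(F)F>>C[C@H:8]([CH:5]=[CH2:4])[C@@H:7](C(=O)C(F)(F)F)[CH:6]=[O:3]` In this rearrangement, which has come furthest at the transition state: the bond between the ether oxygen and the allylic methylene carbon, or the new bond between the two carbon ends of the chain?

Answer: The reactant `C/[CH:8]=[CH:5]/[CH2:4][O:3]/[CH:6]=[CH:7]\C(=O)C(F)(F)F` is an allyl vinyl ether with a methyl group on the allyl end and a trifluoroacetyl group on the vinyl end. The product `C[C@H:8]([CH:5]=[CH2:4])[C@@H:7](C(=O)C(F)(F)F)[CH:6]=[O:3]` is an aldehyde with a terminal vinyl group. C7-C8 forms and O3-C4 breaks, in a chair ring of six reacting atoms.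

Bond by bond, the Wiberg order (IAO basis, at B3LYP-D3(BJ)/def2-SVP) at the reactant end of the path, then at the transition state, then at the product end: C7-C8 0.00, 0.26, 0.95; O3-C4 0.91, 0.30, 0.00; C6-O3 1.17, 1.55, 1.95; C4-C5 1.03, 1.47, 1.97; C7-C6 1.66, 1.33, 0.95; C5-C8 1.91, 1.46, 1.01.

O3-C4 joins the ether oxygen to the methylene carbon of the butenyl group, and C7-C8 joins the vinyl carbon next to the trifluoroacetyl group to the alkene carbon that bears the methyl group; of the bonds that form or break, O3-C4, which breaks, has come furthest at the transition state, 68% of its change in bond order, and C7-C8, which forms, least, 27%.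

The synchronicity at the transition state is 0.57: it is counted only over the bonds that form or break (C7-C8 and O3-C4), not over those that only change their order, and 1 would mean that all of them have gone through the same share of their change in bond order.

The IAO charges on the labelled atoms, at B3LYP-D3(BJ)/def2-SVP, in e, again at the reactant end of the path, the transition state and the product end: C7 -0.29, -0.28, -0.21; C6 0.14, 0.19, 0.28; O3 -0.28, -0.40, -0.36; C4 -0.04, -0.11, -0.29; C5 -0.17, -0.16, -0.13; C8 -0.10, -0.02, -0.08.

O3 is the ether oxygen of the reactant, placed between the methylene group and the vinyl carbon, and it is the aldehyde oxygen of the product; the largest shift toward negative charge among the labelled atoms on the way to the transition state is O3's: 0.12 e.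

Added up over the changing bonds that end at one atom, the Wiberg orders at the reactant end of the path, at the transition state and at the product end come to: O3 (O3-C4 and C6-O3): 2.08, 1.85, 1.95, lowest at the transition state.

For the passage of the allyl vinyl ether through the chair ring, the calculation finds a 31.4 kcal/mol barrier in electronic energy above the reactant at its lowest located minimum at ωB97M-V/def2-TZVP//B3LYP-D3(BJ)/def2-SVP in the gas phase.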